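We start with the two molecules as drawn, `O=[N+]([O-])c1cccc([C:8]#[N+:5][O-:9])c1` and `C[C:3](F)=[CH2:2]`. In the nitrile oxide, C8 carries a benzene ring with a nitro group on it, N5 stands between C8 and O9, and O9 is the bare end of the chain. In the alkene, C3 bears a methyl group and a fluorine, while C2 bears two hydrogens.

Two bonds form, and the two ends of each partner can be paired in two ways. Join C8 to C2 and O9 to C3, and the carbon with the methyl group and the fluorine ends up on oxygen. That is the substituted carbon at oxygen path, `O=[N+]([O-])c1cccc([C:8]#[N+:5][O-:9])c1.C[C:3](F)=[CH2:2]>>C[C@:3]1(F)[O:9][N:5]=[C:8](c2cccc([N+](=O)[O-])c2)[CH2:2]1`. Join C8 to C3 and O9 to C2, and that same carbon ends up on C8. That is the substituted carbon at carbon path, `O=[N+]([O-])c1cccc([C:8]#[N+:5][O-:9])c1.C[C:3](F)=[CH2:2]>>C[C@:3]1(F)[C:8](c2cccc([N+](=O)[O-])c2)=[N:5][O:9][CH2:2]1`. Each product holds a ring of five atoms, and on either path C2-C3 drops to a single bond and C8-N5 drops from a triple to a double bond. The same atoms are at work on both paths, and only the pairing differs.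

What should the structures alone tell us? The forecaster reasoned that the ring on C8 would get in the way of the methyl group and the fluorine on an approach to C3. It reasoned that an approach to C2 would leave that ring free. The forecaster argued that the small oxygen end should tolerate C3 at little cost. The forecaster reasoned that C2 would carry the larger coefficient in the occupied pi orbital of the alkene. It thought that donation from the fluorine should add density at C2. The forecaster judged that C8 would be the more strongly weighted end of the dipole, and that the pairing of C8 with C2 would bring the larger coefficients together. The forecaster expected that the substituted carbon at oxygen path would have the lower barrier, and that its gap to the other path would come mainly from the freedom of the ring on C8.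

Energies are given in electronic energy at ωB97M-V/def2-TZVP//B3LYP-D3(BJ)/def2-SVP in the gas phase, unless something else is named, and a barrier is counted from the separated molecules. The blind forecast that the substituted carbon at oxygen path would have the lower barrier holds: the barrier in electronic energy above the separated molecules at ωB97M-V/def2-TZVP//B3LYP-D3(BJ)/def2-SVP in the gas phase on the substituted carbon at carbon path, 18.5 kcal/mol, is higher than that on the substituted carbon at oxygen path, 13.7 kcal/mol. The blind forecast of 3.0 kcal/mol for the gap by which the substituted carbon at oxygen path would lie below the other, both barriers taken in electronic energy above the separated molecules at ωB97M-V/def2-TZVP//B3LYP-D3(BJ)/def2-SVP in the gas phase, came out 1.8 kcal/mol too small, which counts as a hit.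

In the calculation, the barrier in electronic energy above the separated molecules at ωB97M-V/def2-TZVP//B3LYP-D3(BJ)/def2-SVP in the gas phase of the substituted carbon at carbon path lies 4.8 kcal/mol above that of the substituted carbon at oxygen path. The substituted carbon at oxygen path is favoured over the substituted carbon at carbon path, of the paths computed. On the board beside these we also write that the barrier in electronic energy above the separated molecules at B3LYP-D3(BJ)/def2-SVP in the gas phase on the substituted carbon at carbon path, 13.0 kcal/mol, is higher than that on the substituted carbon at oxygen path, 8.6 kcal/mol. For the products we note that the reaction energy in electronic energy between the separate, relaxed molecules of the two sides at ωB97M-V/def2-TZVP//B3LYP-D3(BJ)/def2-SVP in the gas phase on the substituted carbon at carbon path, -47.8 kcal/mol, is higher than that on the substituted carbon at oxygen path, -59.6 kcal/mol.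

To look inside the two transition states we need two terms: by bond order is meant the Wiberg bond order in the IAO basis, by charge the IAO charge, at B3LYP-D3(BJ)/def2-SVP. Both saddle points have the reacting atoms in a ring of five atoms. We take the new bonds one path at a time. C8-C2 stands at 28% of its change in bond order at the transition state of the substituted carbon at oxygen path, and O9-C3 stands at 17% of its change in bond order. For the other pairing, C8-C3 stands at 32% of its change in bond order at the transition state of the substituted carbon at carbon path, and O9-C2 stands at 28% of its change in bond order. The transition state is early in both paths.

Now we turn to the charges at the two saddle points, beginning with the dipole carbon. The charge on C8 at the transition state of the substituted carbon at oxygen path, 0.03 e, and that at the transition state of the substituted carbon at carbon path, 0.01 e, are about the same. On the alkene ends of the first pairing we find C3 with a charge of 0.34 e at the transition state of the substituted carbon at oxygen path and C2 with a charge of -0.37 e. The other pairing has C3 with a charge of 0.27 e at the transition state of the substituted carbon at carbon path and C2 with a charge of -0.28 e. That leaves the oxygen end of the dipole. The charge on O9 at the transition state of the substituted carbon at oxygen path, -0.32 e, is more negative than that at the transition state of the substituted carbon at carbon path, -0.28 e. Does the charge on O9 at the transition state go along with the barrier?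

In this pair the lower barrier in electronic energy above the separated molecules at ωB97M-V/def2-TZVP//B3LYP-D3(BJ)/def2-SVP in the gas phase goes with the more negative charge on O9 at the transition state.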